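`C[c:9]1o[n:3][c:6](N)[cH:7]1`

The step asks for one new bond, C9-N3, closed across the five-membered ring of `C[c:9]1[cH:7][c:6](N)[n:3]o1`. C9 bears the methyl group and is bonded to the ring oxygen and to C7; N3 is bonded to the same oxygen and to C6, the carbon that bears the amino group. With the labels in place the reaction is `C[c:9]1o[n:3][c:6](N)[cH:7]1>>C[C:9]12O[N:3]1[C:6](N)=[CH:7]2`. Once C9-N3 forms, the oxygen bridges two atoms that are themselves bonded, so a three-membered ring of C9, N3 and oxygen appears, fused along C9-N3 to a four-membered ring of C9, N3, C6 and C7. As the structures are drawn, the double bond of the product `C[C:9]12[CH:7]=[C:6](N)[N:3]1O2` lies between C6 and C7, and no bond of the reactant is broken.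

Two questions are open for a review of this case. How high is the saddle point that separates the monocyclic reactant from the bicyclic product? And how does that number depend on the level at which the energy is evaluated, when the saddle point and the minima on both sides are kept as they were optimised? On conventions, the level is B3LYP-D3(BJ)/def2-SVP in the gas phase and the energies are given in electronic energy, unless something else is named; a barrier is counted from the minimum at the reactant end of the path.

For the geometry's own level the calculation returns a barrier in electronic energy above the minimum at the reactant end of the path at B3LYP-D3(BJ)/def2-SVP in the gas phase that comes to 90.0 kcal/mol. Single points at three other levels are available, and the barrier in electronic energy above the minimum at the reactant end of the path in the gas phase, always with the saddle point and the minima on both sides as optimised at B3LYP-D3(BJ)/def2-SVP, comes to 90.0 kcal/mol at B3LYP-D3(BJ)/def2-SVP, 89.6 kcal/mol at B3LYP/def2-SVP, 87.8 kcal/mol at M06-2X/def2-TZVP and 86.7 kcal/mol at ωB97M-V/def2-TZVP.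

The reaction energies are taken in the same order of levels. The geometry's own level yields a reaction energy of 69.9 kcal/mol in electronic energy between the minima at the two ends of the path at B3LYP-D3(BJ)/def2-SVP in the gas phase. Next stands a reaction energy of 69.4 kcal/mol in electronic energy between the minima at the two ends of the path at B3LYP/def2-SVP//B3LYP-D3(BJ)/def2-SVP in the gas phase. The two remaining single points give a reaction energy of 65.7 kcal/mol in electronic energy between the minima at the two ends of the path at M06-2X/def2-TZVP//B3LYP-D3(BJ)/def2-SVP in the gas phase and a reaction energy of 65.7 kcal/mol in electronic energy between the minima at the two ends of the path at ωB97M-V/def2-TZVP//B3LYP-D3(BJ)/def2-SVP in the gas phase.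

What remains is the shift of the barrier against the geometry's own level, level by level. In electronic energy in the gas phase, the change from B3LYP-D3(BJ)/def2-SVP to B3LYP/def2-SVP//B3LYP-D3(BJ)/def2-SVP moves the barrier, counted from the minimum at the reactant end of the path, by 0.4 kcal/mol, which counts as about the same. In electronic energy in the gas phase, the change from B3LYP-D3(BJ)/def2-SVP to M06-2X/def2-TZVP//B3LYP-D3(BJ)/def2-SVP lowers the barrier, counted from the minimum at the reactant end of the path, by 2.2 kcal/mol. In electronic energy in the gas phase, the change from B3LYP-D3(BJ)/def2-SVP to ωB97M-V/def2-TZVP//B3LYP-D3(BJ)/def2-SVP lowers the barrier, counted from the minimum at the reactant end of the path, by 3.3 kcal/mol.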